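What a synthetic chemist reads off this drawing is which groups sit on the reacting atoms: `C/[N+:6]([CH2-:9])=[CH:8]\[C:4](C)=O.C[C:1]#[C:5]c1ncco1>>C[N:6]1[CH2:9][C:1](C)=[C:5](c2ncco2)[C@@H:8]1[C:4](C)=O`. The step drawn here, read from left to right, is a 1,3-dipolar cycloaddition of an azomethine ylide to an alkyne. In the ylide `[CH2-:9]/[N+:6](C)=[CH:8]/[C:4](C)=O`, the central nitrogen N6 carries a formal plus charge and a methyl group. One of its carbon neighbours, C9, is a methylene end with the formal minus charge. The other, C8, is double-bonded to N6 and carries one hydrogen and an acetyl group, attached through the carbonyl carbon C4. In the alkyne `C[C:1]#[C:5]c1ncco1`, the triple bond runs between C1 and C5. C1 carries a methyl group. C5 carries an oxazole ring, joined through the ring carbon that stands between the ring's nitrogen and oxygen. Each end of the ylide meets one end of the alkyne: the new bond C8-C5 ties the acetyl-bearing carbon to the oxazole-bearing carbon, and the new bond C9-C1 ties the methylene end to the methyl-bearing carbon. The product `C[C:4](=O)[C@H:8]1[C:5](c2ncco2)=[C:1](C)[CH2:9][N:6]1C` holds a new five-membered ring of N6, C9, C1, C5 and C8, and its formal charges are gone. C5-C1 drops to a double bond inside that ring, and N6-C8 drops to a single bond. C8 is now a stereocentre bearing its hydrogen and the acetyl group, C9 is a ring methylene, and N6 is a neutral amine nitrogen. Both barriers are electronic energies in the gas phase, counted from the complex of the two partners, on geometries from B3LYP-D3(BJ)/def2-SVP. From B3LYP/def2-SVP to B3LYP-D3(BJ)/def2-SVP this step's barrier goes from 10.5 kcal/mol to 8.7 kcal/mol: by -1.8 kcal/mol. The moves of 37 steps computed alike in its class have the median -2.3 kcal/mol; between -3.1 kcal/mol and -1.0 kcal/mol fall eight of ten moves: this step lies inside that span. For a next step computed alike, put the B3LYP-D3(BJ)/def2-SVP barrier at the B3LYP/def2-SVP barrier plus the class's median, allowance 1.3 kcal/mol: of the steps counted, eight of ten or more bear that out. If nothing is added, this step's barrier at B3LYP/def2-SVP is 1.8 kcal/mol off the one at B3LYP-D3(BJ)/def2-SVP; adding the median gives 8.2 kcal/mol and leaves 0.5 kcal/mol: within the allowance. This step belongs to the 37 steps counted.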